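Can you walk me through this step, bond by bond: `C[C@@H:5]1[C:6](=O)[CH:9]=[C:3]1C1CC1>>C/[CH:5]=[C:3](\C1CC1)[CH:9]=[C:6]=O`?

Start with the bonds that are made and broken. C6-C5 breaks, and that is the one bond lost outright. C6-C9 rises to a double bond. C3-C5 rises to a double bond. C9-C3 drops to a single bond. The drawing shows no new link between atoms that were apart.

Now read the two sides slowly. The left-hand molecule holds a four-membered ring with a ketone group in it. Follow the ring round: C5 to C6, C6 to C9, C9 to C3, and C3 back to C5. C6 carries the oxygen, C5 carries the methyl group and a hydrogen, C3 carries the cyclopropyl group, and C9 carries a hydrogen. The double bond of the ring joins C9 and C3. Break C6-C5 and the ring is open, with C5 and C6 as the two ends of a chain. On the right-hand side that chain runs from the methyl group to C5, then C3 with its cyclopropyl group, then C9, then C6 with its oxygen. C6 now has double bonds to both C9 and the oxygen, and C5 has a double bond to C3. C5 is drawn as a stereocentre on the left; on the right that centre is gone.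

The step drawn here, read from left to right, is an electrocyclic ring opening of a cyclobutenone to a vinylketene.

Here are the terms for the numbers. Energies are given in electronic energy at B3LYP-D3(BJ)/def2-SVP in the gas phase, unless something else is named, and a barrier is counted from the minimum at the reactant end of the path. Also, bond orders are Wiberg bond orders in the IAO basis. Along the path the bonds change in one stage.

Now keep your eye on C6-C5, the bond that is lost. 23% into the stretch of the path in which the bonds change, the electronic energy at B3LYP-D3(BJ)/def2-SVP in the gas phase stands at 16.2 kcal/mol above the minimum at the reactant end of the path; C6-C5 is 1.80 Å long (bond order 0.76).

At what point of the stretch is C6-C5 midway through its change? C6-C5 has made half of its change by 49% of the stretch of the path in which the bonds change.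

And where does the transition state lie? 52% of that stretch lies before the transition state.

How high is that pass? The calculation gives a barrier above the minimum at the reactant end of the path, in electronic energy at B3LYP-D3(BJ)/def2-SVP in the gas phase that comes to 24.4 kcal/mol. Beside it stands a barrier above the minimum at the reactant end of the path, in electronic energy at ωB97M-V/def2-TZVP//B3LYP-D3(BJ)/def2-SVP in the gas phase that comes to 27.4 kcal/mol.

How far has the bond change come at that transition state? Judged by how far the bond change has come at the transition state, 55% (under 40% early, over 60% late), the transition state is central; the per cent of the stretch says where it lies on the way, which is another measure.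

Look once more at C6-C5. 96% into the stretch of the path in which the bonds change, the electronic energy at B3LYP-D3(BJ)/def2-SVP in the gas phase stands at 13.5 kcal/mol above the minimum at the reactant end of the path; C6-C5 is 2.49 Å long (bond order 0.10). Mind that the point at 96% of that stretch is not the path's end: its energy stands 11.9 kcal/mol above the minimum at the product end of the path. The whole step carries a reaction energy of 1.6 kcal/mol between the minima at the two ends of the path, in electronic energy at B3LYP-D3(BJ)/def2-SVP in the gas phase.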